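`CC[S+:8]([CH2:1][CH3:2])[CH-:3]c1cc(F)cc(F)c1`

What happens to the bonds in this sulfonium ylide, and what barrier does the step have?

Start with the atoms around the sulfur. S8 carries a positive formal charge and three carbon groups: an ethyl group, a second ethyl group made up of C1 and C2, and C3. C3 carries the negative formal charge, one hydrogen and a phenyl ring with two fluorine atoms. C1 is the methylene carbon bonded to S8, and C2 is the methyl carbon beyond it, with H2 among its three hydrogens. The reaction as drawn is `CC[S+:8]([CH2:1][CH3:2])[CH-:3]c1cc(F)cc(F)c1>>[CH2:2]=[CH2:1].CC[S:8][CH2:3]c1cc(F)cc(F)c1`.

As drawn, from left to right, this step is an alpha',beta elimination of a free sulfonium ylide over five centres, the ylide carbon taking the beta hydrogen, giving an alkene and a sulfide.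

H2 is the atom that changes partners: the H2-C2 bond breaks and the H2-C3 bond forms. C2 and C3 are joined only through C1 and S8, two atoms between them. The C1-S8 bond breaks as well, and C2-C1 rises to a double bond, giving ethene. In the sulfide, C3 now bears two hydrogens and no charge, and the neutral S8 bears two carbon groups.

Barriers from the reactant at its lowest located minimum, in electronic energy, in the gas phase, on geometries optimised at B3LYP-D3(BJ)/def2-SVP. This step's barrier reads 14.7 kcal/mol at B3LYP-D3(BJ)/def2-SVP and 18.3 kcal/mol at B3LYP-D3(BJ)/def2-TZVP, a move by +3.6 kcal/mol. In its class 62 steps are computed alike, median move +3.5 kcal/mol; between +3.1 kcal/mol and +4.0 kcal/mol fall eight of ten moves: this step lies inside that span. Take the barrier at B3LYP-D3(BJ)/def2-SVP of a next step computed alike and add the median of its class; the barrier at B3LYP-D3(BJ)/def2-TZVP should lie within 0.5 kcal/mol of that: eight of ten or more of the steps counted came within the allowance. Left as it stands, this step's 14.7 kcal/mol at B3LYP-D3(BJ)/def2-SVP lies 3.6 kcal/mol from its barrier at B3LYP-D3(BJ)/def2-TZVP; after the median is added the sum, 18.2 kcal/mol, stands 0.1 kcal/mol away, within the allowance. This step is not among the 62 steps counted.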